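We write the step on the board: `CC[CH:2](CC)n1nnc2cc(C(=O)O)ccc21.O=C1c2ccccc2C(=O)[N:6]1[O:5]>>CC[C:2](CC)n1nnc2cc(C(=O)O)ccc21.O=C1c2ccccc2C(=O)[N:6]1[OH:5]`. Let us begin at C2 of the substrate. It carries H2, two ethyl groups and a nitrogen of a triazole ring, and that ring is fused to a benzene ring bearing a carboxylic acid group. The other partner is the phthalimide oxyl: O5 is bonded to N6, and N6 is bonded to two carbonyl carbons. In kind, the step is a hydrogen atom transfer to the phthalimide N-oxyl radical. The drawing asks us to form H2-O5 and to break C2-H2.

Now we put our questions. How far is H2 from C2 and from O5 at the saddle? What does the N6-O5 distance do across the reaction? How large is the barrier, and where does the step finish?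

Take the transition state. It shows H2-O5 measuring 1.22 Å and C2-H2 at 1.33 Å at the transition state. To read those two lengths, we set them beside the same bonds in the outer structures: C2-H2 measuring 1.10 Å at the reactant end of the path, and H2-O5 measuring 0.97 Å at the product end of the path. Next, the nitrogen-oxygen bond of the oxyl: the calculation gives N6-O5 measuring 1.25 Å in the path's first minimum, N6-O5 measuring 1.33 Å at the saddle and N6-O5 measuring 1.36 Å at the path's product end.

Now the energies. For these we take the setting: gas-phase electronic energy, with barriers counted from the complex of the two partners. The neural network potential OrbMol v2 supplied energies and structures. The potential stands in for ωB97M-V/def2-TZVPD. A small network taught on like steps at the potential's target DFT level adjusted the electronic energies and left the geometries unchanged. How high is the climb? The step comes with a barrier of 25.5 kcal/mol. And where does it finish? The step closes with an energy of reaction of 13.2 kcal/mol from the first minimum to the last, where the products lie together as one complex. The start is one located arrangement of the partners, in one conformer, which need not be the lowest. Zero-point energy is not part of the electronic energies, while a hydrogen moves in this step.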